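Which bonds have to be made and broken between the labelled atoms of `C[C:7]#[N+:8][N-:6]/[C:9](C)=[N:1]/CC#N>>C[c:7]1[n:8][n:6][c:9](C)[n:1]1CC#N`?

As drawn, from left to right, this step is a ring closure of an N-imidoyl nitrile imine to a 4H-1,2,4-triazole.

One bond is new on the product side: C7-N1 forms, joining the two ends of the labelled chain. None breaks, as drawn: each pair of atoms joined on the left is joined on the right.

What is the molecule on the left? It is an open chain that carries two formal charges. C7 and N8 share a triple bond, N8 bears a formal positive charge, and N6 bears a formal negative charge. C9 and N1 share a double bond.

What is the molecule on the right? It is a neutral compound with a five-membered ring of three nitrogen atoms and two carbon atoms.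

How do the drawn bonds inside that ring differ from those of the chain? Written with localised bonds, the ring has a double bond at C7-N8, where the chain has a triple one. N6-C9 rises to a double bond. C9-N1 drops to a single bond. The formal charges on N8 and N6 are gone.

What sits at the reacting atoms? A methyl group sits on C7, the carbon of the new bond. N1, the nitrogen of that bond, carries a cyanomethyl group. C9 bears the second methyl group.

Throughout this class one molecule becomes another; the level is B3LYP-D3(BJ)/def2-SVP in the gas phase, for geometries and harmonic frequencies too; for both reaction energies the reactant side's energy is taken off the product side's: a difference between the reactant and the product, each at its lowest located minimum; 298.15 K, every species an ideal gas at 1 atm.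

The correction of this step is +4.1 kcal/mol: its reaction energy is -51.3 kcal/mol in electronic energy and -47.2 kcal/mol in free energy.

This correction is made of +1.3 kcal/mol in zero-point energy and thermal enthalpy and +2.8 kcal/mol in the entropy term.

Whatever the class, over 14,077 computed steps in which one molecule becomes another, the largest with 26 non-hydrogen atoms, 0.0 kcal/mol is the median correction, and from -1.7 kcal/mol to +2.8 kcal/mol lie four in five; for any such step of a class not counted here the electronic reaction energy stands as the estimate; margin 2.8 kcal/mol.

The 33 steps counted for this class have their median correction at +4.6 kcal/mol, and four in five of the corrections lie between +4.1 kcal/mol and +6.1 kcal/mol; the step told here stands at the lower end of that range.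

The reaction energy in free energy of a further step of this class is estimated by its electronic reaction energy plus 4.6 kcal/mol, the margin being 1.5 kcal/mol, that range's farthest reach from its median; neither margin says how accurate a reaction energy is at this level: each measures the spread of the correction.

Here the rule by the count of molecules leaves -51.3 kcal/mol as it stands, and the calculation gives -47.2 kcal/mol: a gap of 4.1 kcal/mol, outside that rule's margin of 2.8 kcal/mol.

With the class's median instead, -51.3 kcal/mol plus 4.6 kcal/mol makes -46.7 kcal/mol, 0.5 kcal/mol away from the computed -47.2 kcal/mol, inside the class's margin of 1.5 kcal/mol; the nearer estimate is the class's.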